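Reaction to look at: `O=[c:8]1[o:6][c:7](-c2ccccc2)[n:5][n:3]1C(F)F>>O=[C:8]=[O:6].FC(F)[N-:3][N+:5]#[C:7]c1ccccc1`. C7-O6 and N3-C8 both break, the ring opens, the molecule splits into two fragments, and no bond forms between atoms that were apart.

The reactant is a single five-membered ring with an exocyclic carbonyl oxygen and two substituents. Going round from the carbonyl carbon: C8 is bonded to O6, O6 to C7, C7 to N5, N5 to N3, and N3 back to C8. C8 holds the carbonyl oxygen and has O6 on one side and N3 on the other. A phenyl group sits on C7 and a difluoromethyl group on N3; N5, between them, carries no group.

One fragment is carbon dioxide: C8-O6 rises to a double bond, and C8 now bears two doubly bonded oxygens and nothing else. The other fragment is an open chain, in which C7-N5 is drawn as a triple bond, N5 bears a formal positive charge and N3 a formal negative charge.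

The numbers of 34 reactions of our own computing, each, as drawn, a loss of carbon dioxide from a 1,3,4-oxadiazol-2(3H)-one to a nitrile imine, stand together on a card (a summary in numbers, counted over reactions of one class) of this reaction's class; they all start from a 3-methyl-1,3,4-oxadiazol-2-one with a group at position 5, a 3-ethyl-1,3,4-oxadiazol-2-one with a carbon group at position 5, a 5-methyl or 5-phenyl-1,3,4-oxadiazol-2-one with a group on nitrogen 3, or a 5-methyl-3-phenyl-1,3,4-oxadiazol-2-one with a group in the meta position. Measured from the minimum at the reactant end of the path, every barrier here is an electronic energy at ωB97M-V/def2-TZVP//B3LYP-D3(BJ)/def2-SVP in the gas phase. From 57.0 kcal/mol to 61.1 kcal/mol run the middle eight tenths of the card's barriers; the median of all is 58.8 kcal/mol. The card's test on itself: each member is left out in turn and given the median of the others; the mean absolute error is 1.6 kcal/mol, and 79% of the estimates lie within two kcal/mol. The estimate for this reaction is 58.8 kcal/mol: the median of the members beside it. Computed, this reaction's barrier comes to 54.6 kcal/mol. The range of eight in ten of the card's barriers has this one under its lower end. At 4.2 kcal/mol too high, the estimate's miss is larger than the card's mean error of 1.6 kcal/mol. At the saddle point, C7-O6 spans 2.30 Å to 2.52 Å over the card's middle eight tenths, is estimated at 2.47 Å and calculated at 2.40 Å; N3-C8 spans 1.65 Å to 1.76 Å over the card's middle eight tenths, is estimated at 1.67 Å and calculated at 1.70 Å.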